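`[CH2:9]=[N+:1]=[N-:7].c1coc([C:4]#[CH:5])n1>>c1coc([C:4]2=[CH:5][CH2:9][N:1]=[N:7]2)n1`

`[CH2:9]=[N+:1]=[N-:7].Fc1cc(F)cc([C:4]#[CH:5])c1>>Fc1cc(F)cc([C:4]2=[CH:5][CH2:9][N:1]=[N:7]2)c1`

Each of the two reactions drawn here, read from left to right, is a 1,3-dipolar cycloaddition of a diazo compound to an alkyne.

Same in both: one partner is diazomethane, a chain of three heavy atoms with the methylene carbon C9 at one end, N1 in the middle carrying the formal plus charge, and N7 at the other end carrying the formal minus charge. The other partner is a terminal alkyne, C4 triple-bonded to C5, with a hydrogen on C5 and a ring group on C4. Two bonds form: C9-C5 and N7-C4. C9-N1 drops to a single bond and C5-C4 drops to a double bond; N1-N7 is drawn double on both sides, and no bond breaks outright as drawn.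

The one thing changed is the group on C4. In the oxazol-2-yl member it is an oxazole ring, five-membered, holding one oxygen and one nitrogen, joined to C4 through the carbon between those two heteroatoms. In the 3,5-difluorophenyl member it is a benzene ring joined to C4 through one ring carbon, with a fluorine on each of the two meta positions. Either way the group sits directly on a reacting atom, one that takes on a new bond. Each product is a five-membered ring of C4, C5, C9, N1 and N7, with C9 as the ring methylene and the group still on C4.

The geometries come from the gas phase for both media; both members' barriers are counted from the separated molecules; electronic energy and the level B3LYP-D3(BJ)/def2-SVP apply to every barrier here; two barriers that lie 1.0 kcal/mol or less apart count as too close to call. The barriers in the gas phase are 10.7 kcal/mol for the oxazol-2-yl member and 11.6 kcal/mol for the 3,5-difluorophenyl member; the gap, 0.9 kcal/mol, is too close to call. The oxazol-2-yl member's barrier stands at 9.8 kcal/mol and the 3,5-difluorophenyl member's at 11.4 kcal/mol in a conductor-like polarizable continuum model of acetonitrile; the gap is 1.6 kcal/mol, and the lower barrier is the oxazol-2-yl member's. Between the gas phase and the conductor-like model of acetonitrile the two barriers move by -0.9 kcal/mol (the oxazol-2-yl member) and -0.2 kcal/mol (the 3,5-difluorophenyl member); the gap between the two, counted as the 3,5-difluorophenyl member's barrier less the oxazol-2-yl member's, changes from +0.9 kcal/mol to +1.6 kcal/mol, by 0.7 kcal/mol. Among 326 counted pairs that 312 reactions of the class form, the same change of medium moves a barrier by 1.5 kcal/mol in the median and a pair's gap by 0.6 kcal/mol, sizes without sign; eight of ten gaps move by 1.4 kcal/mol or less; the order that is called in the gas phase, in 225 pairs, stands in the conductor-like model of acetonitrile in 203, is turned round in 1 and is too close to call in 21; the count takes in this pair too. Should a further pair of this class come up, the estimate of the gap in the conductor-like model of acetonitrile is the gap in the gas phase, to within 1.4 kcal/mol in eight cases of ten; against a gap's 0.6 kcal/mol, a barrier's own median move is 1.5 kcal/mol: twice as much or more; these numbers leave aside how near the continuum model comes to the truth. For this pair the gap's move is 0.7 kcal/mol: within the 1.4 kcal/mol that covers eight cases of ten; in the gas phase the two are too close to call; in the conductor-like model of acetonitrile the oxazol-2-yl member has the lower barrier.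

How often such an estimate holds was counted on some computed cases of the class; for further cases it may hold less often.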